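At the reactant end of the path, before any bond has started to change, the molecule is `C[CH2:5][C:7][O:4]C`, and the step runs as drawn in `C[CH2:5][C:7][O:4]C>>C/[CH:5]=[CH:7]\[O:4]C`. The step drawn here, read from left to right, is a 1,2-shift of hydrogen in a singlet carbene. The reactant is an open chain of five heavy atoms: a methyl carbon, C5, C7, O4 and the methyl carbon of the methoxy group, joined in that order. It carries no ring and no formal charge. C7 is the carbene carbon. As drawn, it holds two bonds, one to C5 and one to O4, and it bears no hydrogen. The methoxy group thus sits directly on the carbene carbon. Beside it, C5 is a methylene carbon with four bonds: to C7, to the methyl group, to H5 and to a further hydrogen. The methyl group stands on the atom neighbouring the carbene carbon. The product, `C/[CH:5]=[CH:7]\[O:4]C`, is an alkene with the same chain of heavy atoms in the same order. C5 now bears the methyl group and one hydrogen, and C7 bears the methoxy group and the former H5. As drawn, the methyl and methoxy groups stand on the same side of the double bond. Between these two structures, one bond forms and one breaks. The new bond is H5-C7, and with it the carbene carbon gets its hydrogen. H5-C5 breaks, and the methylene carbon gives up H5. The atom that travels is H5, and it passes between two atoms that are already bonded to each other, C5 and C7. C5-C7 rises to a double bond: it is drawn single in the reactant and double in the product. O4 stays attached to C7 on both sides of the arrow, and the methyl group stays on C5. Counted in shared electron pairs, C7 holds two in the reactant and four in the product. C5 holds four on each side, with the pair to H5 exchanged for the new pair to C7. Energies are electronic, at B3LYP-D3(BJ)/def2-SVP in the gas phase, counted from the minimum at the reactant end of the path; how far a bond has come means the share made of its change in Wiberg bond order between the path's two ends. The step has a barrier of 20.5 kcal/mol and a reaction energy of -42.2 kcal/mol. The saddle point in numbers: H5-C7 1.31 Å (bond order 0.48) and H5-C5 1.36 Å (bond order 0.43). On the mean the two forming and breaking bonds have come 52% of their way at the saddle point; the 74 steps of its class computed alike show a median of 48%, eight of ten between 38% and 52%: this step lies at the upper edge of that span, within a point of its end. Halved at the median of their reaction energies, -53.6 kcal/mol, these steps show a median of 44% at the saddle points of the more downhill half and of 51% in the other half: in this class the bonds have come less far at the saddle points of the more downhill steps; this step is of the less downhill half. Three classes, computed alike and ordered by their median reaction energies, each with that median and, behind it, the median of how far the bonds have come at its saddle points: this step's class, 74 steps: -53.6 kcal/mol, 48%; a propargyl Claisen-type [3,3]-sigmatropic rearrangement to an allene, 120 steps: -24.9 kcal/mol, 38%; a [2+2] cycloreversion of a beta-lactam to an alkene and an isocyanate, 35 steps: +13.6 kcal/mol, 66%. In this step's class the bonds have come within 10 points of the class's median in eight of ten or more of the steps: so much to allow for on a next step of the class; less far the more downhill that next step is.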